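`C=C/[CH:8]=[CH:3]\[CH:6]=[CH:1]/[CH2:5]c1ccccc1Cl>>C=C[CH2:8]/[CH:3]=[CH:6]\[CH:1]=[CH:5]\c1ccccc1Cl`

`C=C/[CH:8]=[CH:3]\[CH:6]=[CH:1]/[CH2:5]C1CCC1>>C=C[CH2:8]/[CH:3]=[CH:6]\[CH:1]=[CH:5]\C1CCC1`

The two reactions drawn here belong to one class: read from left to right, each is a [1,5]-sigmatropic hydrogen shift.

Both reactions share one carbon framework and one set of reacting atoms. Each reactant, in the 2-chlorophenyl member as in the cyclobutyl member, is an open-chain triene: a vinyl group stands on C8, double bonds join C3 to C8 and C1 to C6, a single bond joins C3 to C6, and C1 is bonded to the methylene carbon C5, which carries H5. In each member the H5-C8 bond forms and the H5-C5 bond breaks in the same step. C5-C1 rises to a double bond, C6-C3 rises to a double bond, C1-C6 drops to a single bond and C3-C8 drops to a single bond. The one group that is changed stands on C5, directly on a reacting atom: a 2-chlorophenyl group in the 2-chlorophenyl member, a cyclobutyl group in the cyclobutyl member. The 2-chlorophenyl group is a benzene ring with chlorine on the carbon beside the point of attachment. The cyclobutyl group is a saturated carbon ring of four atoms. Each product is a triene in which the methylene carbon C8, now carrying the former H5, stands between the vinyl group and C3, double bonds join C3 to C6 and C1 to C5, and the changed group remains on C5.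

Two barriers that lie 1.0 kcal/mol or less apart count as too close to call; a barrier means, for both members, the height above the reactant at its lowest located minimum; each structure is the one optimised in the gas phase, with the solvent model added by a single-point calculation; electronic energy and the level B3LYP-D3(BJ)/def2-SVP apply to every barrier here. The 2-chlorophenyl member's barrier stands at 36.3 kcal/mol and the cyclobutyl member's at 39.7 kcal/mol in the gas phase: the two lie 3.4 kcal/mol apart, and the 2-chlorophenyl member has the lower barrier. The barriers in a conductor-like polarizable continuum model of toluene are 36.9 kcal/mol for the 2-chlorophenyl member and 40.2 kcal/mol for the cyclobutyl member; between the two lies a gap of 3.3 kcal/mol, the 2-chlorophenyl member being the lower. With the change of medium the 2-chlorophenyl member's barrier moves by +0.6 kcal/mol and the cyclobutyl member's by +0.5 kcal/mol; the gap, the cyclobutyl member's barrier less the 2-chlorophenyl member's, goes from +3.4 kcal/mol to +3.3 kcal/mol: a move of 0.1 kcal/mol. Among 243 counted pairs that 139 reactions of the class form, the same change of medium moves a barrier by 0.3 kcal/mol in the median and a pair's gap by 0.1 kcal/mol, sizes without sign; eight of ten gaps move by 0.2 kcal/mol or less; of the 113 pairs whose gap is called in the gas phase, the order in the conductor-like model of toluene is the same in 109, the reverse in none and too close to call in 4; this pair is among those counted. Where a further pair of the class comes in, carry the gap over from the gas phase to the conductor-like model of toluene unchanged and allow 0.2 kcal/mol, which covers eight cases of ten; a single barrier is another matter: its median move, 0.3 kcal/mol, is at least twice the gap's, 0.1 kcal/mol; what is counted is what the change of medium does to a pair's gap, not the error of the continuum model. The gap of this pair moves by 0.1 kcal/mol, which lies within the 0.2 kcal/mol that covers eight cases of ten; the pair's order holds: the 2-chlorophenyl member has the lower barrier in the gas phase and in the conductor-like model of toluene.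

How often such an estimate holds was counted on some computed cases of the class; for further cases it may hold less often.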